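Which groups sit on the reacting atoms? You can read them off the reaction as drawn: `O=C[C:4]#[N+:8][S-:7].CO[C:9]1=[CH:2]CCCC1=O>>CO[C@:9]12C(=O)CCC[C@H:2]1[C:4](C=O)=[N:8][S:7]2`. As drawn, from left to right, this step is a 1,3-dipolar cycloaddition of a nitrile sulfide to an alkene.

Start with `O=C[C:4]#[N+:8][S-:7]`. Its chain runs from a formyl group through C4 and N8 to S7. C4 carries that formyl group and a triple bond to N8, and it bears no hydrogen. N8 has the formal positive charge. S7 has the formal negative charge and stands at the end of the chain, bonded to N8 alone.

And the other partner, `CO[C:9]1=[CH:2]CCCC1=O`? It is a six-membered carbon ring with a double bond between C2 and C9. C9 carries a methoxy group, and its other ring neighbour is a ketone carbon. C2 carries one hydrogen and a ring methylene group. Three methylene groups lead round the ring from C2 to the ketone carbon.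

Which atom meets which? C4 meets C2, and S7 meets C9. So the carbon end of the chain bonds to the alkene carbon that bears the hydrogen, and the sulfur end bonds to the alkene carbon that bears the methoxy group. Two bonds form, C4-C2 and S7-C9, and no bond breaks. C2-C9 drops to a single bond. C4-N8, a triple bond in the reactant, is a double bond in the product. The ketone and the formyl group take no part in these changes.

What is new in `CO[C@:9]12C(=O)CCC[C@H:2]1[C:4](C=O)=[N:8][S:7]2`? A five-membered ring of C9, C2, C4, N8 and S7 now shares C2-C9 with the carbon ring. C9 bears sulfur, the methoxy group and the ketone carbon, C2 bears C4 and its hydrogen, and the formal charges are gone.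

Barriers from the complex of the two partners, in electronic energy, in the gas phase, on geometries optimised at B3LYP-D3(BJ)/def2-SVP. From the separated molecules this step's barrier at M06-2X/def2-TZVP reads 3.7 kcal/mol; they first bind to a complex 3.5 kcal/mol below them, and from that complex the barriers here are counted. Between M06-2X/def2-TZVP and ωB97M-V/def2-TZVP this step's barrier moves by -0.3 kcal/mol: from 7.2 kcal/mol to 6.9 kcal/mol. Eight of ten of the 667 steps of its class computed alike show a move between -1.5 kcal/mol and -0.3 kcal/mol, with a median of -0.9 kcal/mol: this step lies at the upper edge of that span. What to allow for on a next step of this class computed alike: 0.6 kcal/mol around the barrier at M06-2X/def2-TZVP with the class's median added, as in eight of ten or more of these steps. For this step too the sum came within the allowance: 6.3 kcal/mol, 0.6 kcal/mol from its barrier at ωB97M-V/def2-TZVP; taken as it is, the barrier at M06-2X/def2-TZVP misses that at ωB97M-V/def2-TZVP by 0.3 kcal/mol; this step is one of the 667 steps counted.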